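`C[CH:1]=[N+:3]=[N-:8].CC[C:6]#[CH:2]`

Start with C1: it carries a methyl group and one hydrogen, and it is double-bonded to N3, which has the formal plus charge and is bonded in turn to N8, which has the formal minus charge. On the other partner, C2 is the terminal alkyne carbon with its hydrogen, and C6, the other alkyne carbon, carries the ethyl group. The reaction as drawn: `C[CH:1]=[N+:3]=[N-:8].CC[C:6]#[CH:2]>>CC[C:6]1=[CH:2][C@H:1](C)[N:3]=[N:8]1`. Two bonds form, C1-C2 and N8-C6, and C1-N3 drops to a single bond and C2-C6 to a double bond, so a five-membered ring closes.

The step drawn here, read from left to right, is a 1,3-dipolar cycloaddition of a diazo compound to an alkyne.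

The forecaster reasoned that the methyl group on C1 should raise the highest occupied orbital of the dipole slightly and help the interaction with the alkyne. It judged the alkyl group on the alkyne neither strongly activating nor deactivating. The forecaster expected a barrier somewhat above that of an electron-poor alkyne. The forecaster reasoned that turning a carbon-carbon pi bond and the cumulated dipole into two sigma bonds should release energy. It thought an alkyne should release more than an alkene because the product would keep an extra pi bond.

Convention for everything below: unless something else is named, an energy here is an electronic energy at ωB97M-V/def2-TZVP on geometries from B3LYP-D3(BJ)/def2-SVP in the gas phase and a barrier is counted from the separated molecules. The climb to the saddle point comes out as a 14.8 kcal/mol barrier above the separated molecules, in electronic energy at ωB97M-V/def2-TZVP//B3LYP-D3(BJ)/def2-SVP in the gas phase. The blind forecast of 16.0 kcal/mol for the barrier in electronic energy above the separated molecules at ωB97M-V/def2-TZVP//B3LYP-D3(BJ)/def2-SVP in the gas phase proved 1.2 kcal/mol too high, which counts as a hit.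

That is the bare electronic barrier, so now the other kinds of energy, one at a time. Putting zero-point energy on top, the calculation has a 16.0 kcal/mol barrier above the separated molecules, in electronic energy with zero-point energy at ωB97M-V/def2-TZVP//B3LYP-D3(BJ)/def2-SVP in the gas phase. Enthalpy comes next, with a 15.3 kcal/mol barrier above the separated molecules, in enthalpy at ωB97M-V/def2-TZVP//B3LYP-D3(BJ)/def2-SVP in the gas phase. Moving on to free energy, the saddle point stands at a 27.9 kcal/mol barrier above the separated molecules, in free energy (harmonic, 1 atm) at ωB97M-V/def2-TZVP//B3LYP-D3(BJ)/def2-SVP in the gas phase. The other standard state gives a 26.0 kcal/mol barrier above the separated molecules, in free energy (harmonic, 1 M) at ωB97M-V/def2-TZVP//B3LYP-D3(BJ)/def2-SVP in the gas phase. For the geometry's own level, note that at B3LYP-D3(BJ)/def2-SVP in the gas phase, free energy (harmonic, 1 atm) in place of electronic energy raises the barrier, counted from the separated molecules, by 13.1 kcal/mol.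

The treatment of low modes after Grimme places each vibration's entropy between that of a harmonic oscillator and that of a free rotor, closer to the rotor the softer the vibration, and it leaves zero-point energy and enthalpy harmonic. With that treatment the calculation arrives at a 28.3 kcal/mol barrier above the separated molecules, in free energy (low modes after Grimme, 1 atm) at ωB97M-V/def2-TZVP//B3LYP-D3(BJ)/def2-SVP in the gas phase. Switching the standard state once again gives a 26.4 kcal/mol barrier above the separated molecules, in free energy (low modes after Grimme, 1 M) at ωB97M-V/def2-TZVP//B3LYP-D3(BJ)/def2-SVP in the gas phase.

Back to electronic energy for the comparison of levels. One set of structures, the saddle point and the minima on both sides as optimised at B3LYP-D3(BJ)/def2-SVP, gives a barrier in electronic energy above the separated molecules in the gas phase of 11.6 kcal/mol at B3LYP-D3(BJ)/def2-SVP, 13.3 kcal/mol at M06-2X/6-31G(d), 14.6 kcal/mol at ωB97X-D/def2-SVP and 14.8 kcal/mol at ωB97M-V/def2-TZVP. Measured against the geometry's own level, in electronic energy in the gas phase, the change from B3LYP-D3(BJ)/def2-SVP to M06-2X/6-31G(d)//B3LYP-D3(BJ)/def2-SVP raises the barrier, counted from the separated molecules, by 1.7 kcal/mol. Likewise, in electronic energy in the gas phase, the change from B3LYP-D3(BJ)/def2-SVP to ωB97X-D/def2-SVP//B3LYP-D3(BJ)/def2-SVP raises the barrier, counted from the separated molecules, by 3.0 kcal/mol.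

Last, where the step leads. The path ends with a -56.8 kcal/mol reaction energy between the minima at the two ends of the path, in electronic energy at ωB97M-V/def2-TZVP//B3LYP-D3(BJ)/def2-SVP in the gas phase. The geometry's level has a -52.8 kcal/mol reaction energy between the minima at the two ends of the path, in electronic energy at B3LYP-D3(BJ)/def2-SVP in the gas phase. The two sides show a -59.4 kcal/mol reaction energy between the separate, relaxed molecules of the two sides, in electronic energy at ωB97M-V/def2-TZVP//B3LYP-D3(BJ)/def2-SVP in the gas phase. The blind forecast of -50.0 kcal/mol for the reaction energy in electronic energy between the separate, relaxed molecules of the two sides at ωB97M-V/def2-TZVP//B3LYP-D3(BJ)/def2-SVP in the gas phase proved 9.4 kcal/mol too high.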